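Let us start with what the drawing tells us. The reactant is `CC[C@@H](C)NC=O`, and with labels on the reacting atoms it reads `C[C@H](C[CH3:5])N[CH:7]=[O:9]`. C5 is the terminal methyl carbon of the chain; it carries H5a and H5b among its hydrogens and is joined through one methylene group to the stereocentre, which also bears a methyl group and the nitrogen. On that nitrogen hangs the formyl group, C7 with its doubly bonded O9. On the other side of the arrow we have `C[C@@H]1C[CH-:5][O+:9]=[CH:7]N1` and `[H][H]`. We count the ring in the product: C5, O9, C7, the nitrogen, the stereocentre and the methylene carbon, six atoms, with a formal negative charge drawn on C5 and a formal positive charge on O9.

What has to happen, then? C5-H5a breaks and C5-H5b breaks, both on the same carbon. The two hydrogens leave as a pair, and H5b-H5a forms. C5-O9 forms, which closes the ring. All of this is written as one step.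

We hold one set of structures for this step, the saddle point and the minima on both sides of it, and we put other levels on those same structures as single points. How high is the climb to the saddle point? What does the dispersion term do to it? By how much does the number move when we change the level, and in which direction? Before any energy goes on the board we fix our convention: the level is B3LYP-D3(BJ)/def2-SVP in the gas phase and the energies are given in electronic energy, unless something else is named; a barrier is counted from the minimum at the reactant end of the path.

We take the shifts ahead of the absolute values. For the dispersion term, the calculation says that at B3LYP-D3(BJ)/def2-SVP, in electronic energy, the D3(BJ) dispersion term moves the barrier, counted from the minimum at the reactant end of the path, by 0.8 kcal/mol, which counts as about the same. Next comes the change of both the method and the basis set, where we find that set against B3LYP-D3(BJ)/def2-SVP, ωB97M-V/def2-TZVP//B3LYP-D3(BJ)/def2-SVP raises the barrier, counted from the minimum at the reactant end of the path, by 2.2 kcal/mol, both in electronic energy in the gas phase.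

Now we write the barriers themselves in one row, and the calculation gives that, keeping the structures of the saddle point and of the minima on both sides as B3LYP-D3(BJ)/def2-SVP gave them, the barrier in electronic energy above the minimum at the reactant end of the path in the gas phase is 114.1 kcal/mol at B3LYP-D3(BJ)/def2-SVP, 115.0 kcal/mol at B3LYP/def2-SVP and 116.3 kcal/mol at ωB97M-V/def2-TZVP.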